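What sits on the reacting atoms? In `C[C:5]1=[CH:1][CH:3]=[CH:7]C1` the five-membered ring carries a methyl group on C5, while C7 bears only a hydrogen. C5 and C7 are both joined to the ring's methylene carbon. In `FC[CH:8]=[O:9]` the carbonyl carbon C8 bears a hydrogen and a fluoromethyl group, and O9 is its only other neighbour. The change to be examined is `C[C:5]1=[CH:1][CH:3]=[CH:7]C1.FC[CH:8]=[O:9]>>C[C@@:5]12C[C@@H:7]([CH:3]=[CH:1]1)[C@H:8](CF)[O:9]2`. The step drawn here, read from left to right, is a hetero-Diels-Alder reaction of a diene with a heterodienophile.

Which bonds have to change? C7-C8 forms and C5-O9 forms. C8-O9 drops to a single bond, C1-C5 and C7-C3 each drop to a single bond, and C3-C1 rises to a double bond. At the transition state the reacting atoms form a ring of six atoms, and its shape is exo.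

What could be said about the height of the barrier from these structures alone? The forecaster reasoned that the strong carbonyl pi bond would keep the barrier above that of an activated alkene. The forecaster reasoned that the fluoromethyl group would make the aldehyde a better acceptor. For the energy of the whole step, the forecaster reasoned that giving up a carbonyl pi bond and a diene pi bond for two sigma bonds would release energy, but less than an all-carbon reaction would.

Any test of this needs agreed terms: what follows is electronic energy at ωB97M-V/def2-TZVP on geometries from B3LYP-D3(BJ)/def2-SVP in the gas phase, with each barrier counted from the separated molecules, wherever nothing else is named. On those terms the calculation gives a 14.7 kcal/mol barrier at ωB97M-V/def2-TZVP//B3LYP-D3(BJ)/def2-SVP in the gas phase, in electronic energy, above the separated molecules. The blind forecast of 22.0 kcal/mol for the barrier in electronic energy above the separated molecules at ωB97M-V/def2-TZVP//B3LYP-D3(BJ)/def2-SVP in the gas phase came out 7.3 kcal/mol too high.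

But counted from where? The two partners also form a complex at the reactant end of the path, and that minimum is a starting point of its own. That start yields a 21.1 kcal/mol barrier at ωB97M-V/def2-TZVP//B3LYP-D3(BJ)/def2-SVP in the gas phase, in electronic energy, above the complex of the two partners. How far apart do the two zeros lie on the level that supplied the geometries? Counted from the complex of the two partners the barrier in electronic energy at B3LYP-D3(BJ)/def2-SVP in the gas phase is 9.0 kcal/mol higher than counted from the separated molecules. Keep basis-set superposition in mind: with a double-zeta basis, partners that sit close use each other's basis functions, so the complex and the saddle point both come out a few kcal/mol too low relative to the separated molecules.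

The sceptic's next question concerns the method. How firmly does the height rest on it? With the saddle point and the minima on both sides kept as optimised at B3LYP-D3(BJ)/def2-SVP, the barrier in electronic energy above the separated molecules in the gas phase comes to 10.7 kcal/mol at B3LYP-D3(BJ)/def2-SVP, 9.8 kcal/mol at B3LYP-D3(BJ)/6-31G(d), 12.0 kcal/mol at M06-2X/6-31G(d), 15.3 kcal/mol at ωB97X-D/6-311+G(d,p) and 14.7 kcal/mol at ωB97M-V/def2-TZVP. What does each replacement do, set against the level of the geometries? For the first of them, in electronic energy in the gas phase, the change from B3LYP-D3(BJ)/def2-SVP to B3LYP-D3(BJ)/6-31G(d)//B3LYP-D3(BJ)/def2-SVP moves the barrier, counted from the separated molecules, by 0.9 kcal/mol: the two values count as about the same. Next, in electronic energy in the gas phase, the change from B3LYP-D3(BJ)/def2-SVP to M06-2X/6-31G(d)//B3LYP-D3(BJ)/def2-SVP raises the barrier, counted from the separated molecules, by 1.3 kcal/mol. The third case remains: in electronic energy in the gas phase, the change from B3LYP-D3(BJ)/def2-SVP to ωB97X-D/6-311+G(d,p)//B3LYP-D3(BJ)/def2-SVP raises the barrier, counted from the separated molecules, by 4.6 kcal/mol.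

Where does the step lead, once the saddle point is passed? The calculation finds a -16.5 kcal/mol reaction energy at ωB97M-V/def2-TZVP//B3LYP-D3(BJ)/def2-SVP in the gas phase, in electronic energy, between the separate, relaxed molecules of the two sides. The blind forecast of -14.0 kcal/mol for the reaction energy in electronic energy between the separate, relaxed molecules of the two sides at ωB97M-V/def2-TZVP//B3LYP-D3(BJ)/def2-SVP in the gas phase came out 2.5 kcal/mol too high. The path carries a -10.4 kcal/mol reaction energy at ωB97M-V/def2-TZVP//B3LYP-D3(BJ)/def2-SVP in the gas phase, in electronic energy, between the minima at the two ends of the path. The geometry's own level shows a -5.3 kcal/mol reaction energy at B3LYP-D3(BJ)/def2-SVP in the gas phase, in electronic energy, between the minima at the two ends of the path.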